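The dimethoxymethyl member is drawn as `O=C1CC[N+:9](=[CH2:5])[N-:7]1.COC(OC)[CH:6]=[CH2:3]>>COC(OC)[C@@H:6]1[N:7]2C(=O)CC[N:9]2[CH2:5][CH2:3]1`, and the dimethylcarbamoyl member as `O=C1CC[N+:9](=[CH2:5])[N-:7]1.CN(C)C(=O)[CH:6]=[CH2:3]>>CN(C)C(=O)[C@H:6]1[N:7]2C(=O)CC[N:9]2[CH2:5][CH2:3]1`. The pair shown is made of two reactions of a single class: each time, from left to right as drawn, a 1,3-dipolar cycloaddition of an azomethine imine to an alkene.

Both members share one left-hand molecule, `[CH2:5]=[N+:9]1CCC(=O)[N-:7]1`: a five-membered ring of two adjacent nitrogen atoms, a carbonyl carbon and two methylene carbons, with a further methylene group attached outside the ring. In this molecule C5 is double-bonded to N9, which carries the formal positive charge, and N7 carries the formal negative charge. The other left-hand molecule in each member is a terminal alkene with the double bond C3-C6, in which C3 is the methylene end. The right-hand side of each member is one molecule, with C5-C3 and N7-C6 as new bonds. C5-N9 drops to a single bond. C3-C6 drops to a single bond. The formal charges are gone. This product is bicyclic, with two five-membered rings sharing the nitrogen-nitrogen bond. The changed group stands on C6, an atom whose bonds change, on both sides of each reaction. In the dimethoxymethyl member it is a carbon bearing one hydrogen and two methoxy groups; in the dimethylcarbamoyl member it is a carbonyl carbon bearing a dimethylamino group.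

The same structures, optimised at B3LYP-D3(BJ)/def2-SVP, are used for both kinds of energy, and the harmonic frequencies come from that level; neither the level nor the medium changes: each number is a reaction energy at B3LYP-D3(BJ)/def2-SVP in the gas phase; lower means further towards the negative; at 1.0 kcal/mol or less apart, two reaction energies are too close to call; for both members the reaction energy is taken between the separate, relaxed molecules of the two sides, right-hand side less left-hand side; in the free energies the temperature is 298.15 K and each molecule is an ideal gas at 1 atm; a product that is one molecule has less free motion than the two reactants had, and only the free energy counts that loss of entropy. The reaction energies in electronic energy are -49.5 kcal/mol (the dimethoxymethyl member) and -46.0 kcal/mol (the dimethylcarbamoyl member); the dimethoxymethyl member's reaction energy is the lower of the two, by 3.5 kcal/mol. In free energy the reaction energy of the dimethoxymethyl member is -29.5 kcal/mol and that of the dimethylcarbamoyl member -25.7 kcal/mol, so that the dimethoxymethyl member lies 3.8 kcal/mol lower. Subtracting the dimethoxymethyl member's reaction energy from the dimethylcarbamoyl member's gives the energy of a formal exchange: the dimethylcarbamoyl member's reaction forwards, the dimethoxymethyl member's backwards. The shifts from electronic energy to free energy are +20.0 kcal/mol (the dimethoxymethyl member) and +20.3 kcal/mol (the dimethylcarbamoyl member); the difference reads +3.5 kcal/mol in electronic energy and +3.8 kcal/mol in free energy and so changes by 0.3 kcal/mol. Within the class (288 counted pairs from 303 reactions), signs aside, the median is 18.9 kcal/mol for a reaction energy's shift and 0.5 kcal/mol for a difference's change, and 0.9 kcal/mol bounds the change in eight pairs out of ten; of 200 pairs with a lower member in electronic energy, that member is still the lower in free energy in 175, the other one in none, and the call is too close in 25; this pair is one of the pairs counted for the class. For a pair of the class that was not counted, take the difference in free energy to be its value in electronic energy: within 0.9 kcal/mol of that value eight times out of ten; in 175 of the 200 ranked pairs the lower member stays the same; for a single reaction energy the median shift is 18.9 kcal/mol: at least twice a difference's 0.5 kcal/mol; agreement between the two settings is counted; the accuracy of the harmonic treatment is a separate matter. Held against that rule, this pair's difference changes by 0.3 kcal/mol, within the rule's 0.9 kcal/mol; the dimethoxymethyl member stays the lower member, in electronic energy and in free energy.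

How often such an estimate holds was counted on some computed cases of the class; for further cases it may hold less often.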